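Which bonds change in `CCN1C[C@H:1]1[CH2:8][OH:4]>>CCN1C[CH2:1]1.[O:4]=[CH2:8]`, and what barrier goes with that step?

Start with what has to be made and broken: C1-H4 forms, O4-H4 and C1-C8 break, and C8-O4 rises to a double bond. A class means here the same pattern of bonds that form, break or change their order, between the same elements; its members are steps of two public data sets, computed anew.

Now look at the reactant, `CCN1C[C@H:1]1[CH2:8][OH:4]`. It is an aziridine, a three-membered ring of one nitrogen and two carbons, and it carries no formal charge. The nitrogen bears an ethyl group. One ring carbon is a methylene with two hydrogens, and the other ring carbon is C1, a stereocentre as drawn. Besides its two ring bonds, C1 bears one unnamed hydrogen and a hydroxymethyl side chain. In that chain C8 bears two hydrogens and O4, and O4 bears H4. The four reacting atoms therefore run along one chain as drawn: C1, C8, O4, H4. H4 starts on O4 and ends on C1, the atom at the far end of that chain. The ring nitrogen, the ring methylene and the ethyl group are not among the reacting atoms, and their bonds stay as drawn.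

At the saddle point C1, C8, O4 and H4 form a ring of four atoms.

One molecule gives two. The aziridine ring survives in `CCN1C[CH2:1]1`, where C1 now bears the former H4 beside its unnamed hydrogen and is no longer a stereocentre. The side chain leaves as formaldehyde, `[CH2:8]=[O:4]`, in which C8 keeps its two hydrogens.

Gas phase, electronic energies, barriers from the minimum at the reactant end of the path; the geometries come from B3LYP-D3(BJ)/def2-SVP. This step's barrier reads 94.5 kcal/mol at B3LYP/def2-SVP and 94.9 kcal/mol at B3LYP-D3(BJ)/def2-SVP, a move by +0.4 kcal/mol. The 194 steps of its class computed alike show 0.0 kcal/mol in the median for that change, eight of ten between -0.4 kcal/mol and +0.4 kcal/mol: this step lies at the upper edge of that span. The class's median move, 0.0 kcal/mol, is small: what counts on a next step of this class computed alike is the allowance: the barrier at B3LYP/def2-SVP with the median added came within 0.4 kcal/mol of the barrier at B3LYP-D3(BJ)/def2-SVP in eight of ten or more of these steps. On this step itself 94.5 kcal/mol with the median added gives 94.5 kcal/mol, 0.4 kcal/mol from the 94.9 kcal/mol at B3LYP-D3(BJ)/def2-SVP: within that allowance; with nothing added the two barriers lie 0.4 kcal/mol apart; this step is itself among the 194 steps counted.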